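Draw the two partners and look at what sits on the atoms that will react. In the ring of `O=c1[cH:5][cH:1][cH:8][cH:4]o1`, C5 stands next to the lactone carbonyl and C4 stands next to the ring oxygen, with C8 and C1 between them. In `[CH:7]#[C:3]C(=O)N(C)C`, C3 carries the dimethylamide group and C7 is the terminal carbon with its one hydrogen. The reaction as drawn is `O=c1o[cH:4][cH:8][cH:1][cH:5]1.CN(C)C(=O)[C:3]#[CH:7]>>CN(C)C(=O)[C:3]1=[CH:7][C@H:5]2C(=O)O[C@@H:4]1[CH:8]=[CH:1]2`. As drawn, from left to right, this step is a Diels-Alder reaction of a 2-pyrone with an alkyne.

Two new bonds form, C5-C7 and C4-C3. C7-C3 goes from a triple to a double bond, C5-C1 and C4-C8 drop to single bonds, and C1-C8 rises to a double bond. The lactone carbonyl and the ring oxygen stay on as a bridge between C5 and C4.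

From these structures the forecaster reasoned that the ring would be a poor partner. It thought the ring would have to give up its delocalization, and that this price would push the barrier above that of a simple open-chain diene. The forecaster judged the tertiary amide to be a weaker acceptor than an ester or a nitrile. It also thought an alkyne a less willing partner than the matching alkene. The forecaster reasoned that C7 was the electrophilic end of the conjugated amide. It expected C5-C7 to form before C4-C3. The transition state should be central because the ring would have to lose its delocalization. The forecaster expected a single stage with one transition state and no intermediate.

Now to the calculation. The level is B3LYP-D3(BJ)/def2-SVP in the gas phase and the energies are given in electronic energy, unless something else is named; a barrier is counted from the complex of the two partners. By bond order is meant the Wiberg bond order in the IAO basis.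

Where along the way does the transition state lie? The transition state comes at 42% of the stretch of the path in which the bonds change. The atoms to watch at that point are C5 and C7, and C4 and C3. 42% into the stretch of the path in which the bonds change, the electronic energy at B3LYP-D3(BJ)/def2-SVP in the gas phase stands at 26.5 kcal/mol above the complex of the two partners; C5-C7 is 2.18 Å long (bond order 0.36), C4-C3 is 2.23 Å long (0.31).

How high is the climb? The calculation gives a barrier in electronic energy above the complex of the two partners at ωB97M-V/def2-TZVP//B3LYP-D3(BJ)/def2-SVP in the gas phase that comes to 27.4 kcal/mol. Beside it stands a barrier in electronic energy above the complex of the two partners at B3LYP-D3(BJ)/def2-SVP in the gas phase that comes to 26.5 kcal/mol. The blind forecast of 22.0 kcal/mol for the barrier in electronic energy above the complex of the two partners at B3LYP-D3(BJ)/def2-SVP in the gas phase came out 4.5 kcal/mol too low.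

Do C5-C7 and C4-C3 change one after the other? The blind forecast that C5-C7 would change before C4-C3 along the path does not hold: along the path C5-C7 and C4-C3 change together.

How far have the bonds come at the top? The blind forecast that the transition state would be central does not hold: judged by how far the bond changes have come at the transition state, 34% on average (under 40% early, over 60% late), the transition state is early; the per cent of the stretch says where it lies on the way, which is another measure.

As for the shape of the path, the blind forecast that the path would run in one stage holds: the path has a single stage.

Now back to C5-C7 and C4-C3. 97% into the stretch of the path in which the bonds change, the electronic energy at B3LYP-D3(BJ)/def2-SVP in the gas phase stands at 15.9 kcal/mol below the complex of the two partners; C5-C7 is 1.63 Å long (bond order 0.93), C4-C3 is 1.62 Å long (0.92). At 97% of that stretch the path is not yet at its end: the energy there lies 10.4 kcal/mol above the minimum at the product end of the path. For the step, the calculation finds a -26.3 kcal/mol reaction energy in electronic energy between the minima at the two ends of the path at B3LYP-D3(BJ)/def2-SVP in the gas phase.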